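`COC(=O)[C:6]1=[CH:10][C@H:11]2[C:1](=O)[O:4][C@@H:9]1[C:2](C)=[C:3]2Br`

The bonds to find are C11-C1 and C9-O4 in `COC(=O)[C:6]1=[CH:10][C@H:11]2[C:1](=O)[O:4][C@@H:9]1[C:2](C)=[C:3]2Br>>COC(=O)[c:6]1[cH:10][cH:11][c:3](Br)[c:2](C)[cH:9]1.O=[C:1]=[O:4]`. As drawn, from left to right, this step is a retro-Diels-Alder loss of carbon dioxide from the bicyclic adduct of a 2-pyrone and an alkyne. On the left stands one bicyclic molecule. The carbons C6, C10, C11, C3, C2 and C9 form a six-membered ring, and C11 and C9 are its two bridgeheads. Three bridges of two atoms each run between them: C10 and C6, drawn with a double bond; C3 and C2, also drawn with a double bond; and C1 and O4, a lactone bridge in which C1 carries a carbonyl oxygen. Each bridgehead carries one hydrogen and is drawn as a stereocentre. C6 carries the methyl ester group, C10 a hydrogen, C3 a bromine and C2 a methyl group. On the right stand two molecules: carbon dioxide and a methyl benzoate with a bromine on C3, para to the ester group on C6, and a methyl group on C2, meta to it. C11-C1 breaks and C9-O4 breaks, and C1 and O4 depart with the carbonyl oxygen as carbon dioxide. C1-O4 rises to a double bond. No atoms that are apart on the left are joined on the right. C11-C10, C11-C3, C6-C9 and C9-C2, drawn single on the left, gain double-bond character in the benzene ring, and C10-C6 and C3-C2, drawn double on the left, become bonds of that same ring. The two stereocentres are gone on the right. Reaction energies are differences between the separate, relaxed molecules of the two sides; the comparison is of electronic energies in the gas phase; both levels are run on one set of geometries, from B3LYP-D3(BJ)/def2-SVP. At B3LYP-D3(BJ)/def2-SVP this step's reaction energy is -46.0 kcal/mol; at ωB97M-V/def2-TZVP it is -43.0 kcal/mol; the shift is +3.0 kcal/mol. For this class (367 counted steps), the shift has a median of +3.6 kcal/mol, eight of ten from +3.0 kcal/mol to +4.4 kcal/mol; this step is among those counted and lies at the lower end of that span. As to a further step of the class, its reaction energy at B3LYP-D3(BJ)/def2-SVP plus 3.6 kcal/mol stands for the one at ωB97M-V/def2-TZVP, usually to within 0.8 kcal/mol, as far as that span reaches from the median; the margin tells how well the one level can stand in for the other in this class, not how accurate either is. On this step: -46.0 kcal/mol plus 3.6 kcal/mol gives -42.4 kcal/mol, where ωB97M-V/def2-TZVP gives -43.0 kcal/mol, 0.6 kcal/mol away, inside the margin.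

How often such an estimate holds was counted on some computed cases of the class; for further cases it may hold less often.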